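What happens at the transition state of `[CH:7]#[CH:8].O=[CH:3][NH:4]O>>O=[CH:3]/[CH:8]=[CH:7]/[NH:4]O`, and how high is its barrier?

Let us begin with what the forecaster could see: the structures, the bonds that change, the level, the medium and what was asked, and no number of the calculation. Part of the answer can be read from the drawing. C3 is a carbonyl carbon bonded to N4, and N4 carries a hydroxyl group. C7 and C8 are joined by a triple bond, and each carries one hydrogen. In the step, C3-C8 and N4-C7 form and N4-C3 breaks, while C8-C7 ends as the double bond of the product. The drawing gives no cost and no timing for these changes. That is where reasoning had to take over.

The forecaster pictured a four-center exchange in one cyclic array. It reasoned that such an exchange would be orbitally disfavored. It argued that severing an amide bond with no catalyst and no solvent would add to the cost, and it judged the barrier from those two costs. The forecaster thought of N4 as the nucleophilic end, with a lone pair made more available by the hydroxyl group. It expected N4 to attack C7 ahead of carbon-carbon bond formation. The forecaster judged C3 to be an electrophilic carbonyl carbon and C8 to be a weak nucleophile, and it expected C3-C8 to be the longer of the two forming bonds at the transition state. N4-C7 should be well on its way to a single bond at that point. The forecaster reasoned that N4-C3 would have to stretch substantially to release the conjugation of the amide, and it concluded that the transition state would be central.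

Now to the calculation. Partner A is `O=[CH:3][NH:4]O`, which bears C3 and N4, and partner B is `[CH:7]#[CH:8]`, which bears C7 and C8. The saddle point has a single imaginary frequency of 354i cm-1, and the path has a single stage.

Take the forming bond to nitrogen. The calculation sets an N4-C7 distance of 1.35 Å at the product end of the path beside an N4-C7 distance of 1.52 Å at the transition state. The forecast of 1.95 Å for N4-C7 came out 0.43 Å too long. Across the new carbon-carbon bond, the optimised path pairs a C3-C8 distance of 1.46 Å at the product end of the path with a C3-C8 distance of 2.49 Å at the transition state. The forecast of 2.15 Å for C3-C8 came out 0.34 Å too short. The breaking bond has an N4-C3 distance of 1.36 Å at the reactant end of the path and an N4-C3 distance of 1.76 Å at the transition state.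

Lengths are one measure of progress, and bond orders are another. The charges are IAO charges and the bond orders are of Wiberg's kind, in the IAO basis, at B3LYP-D3(BJ)/def2-SVP. The optimised structure carries a bond order of 0.80 for N4-C7 at the transition state, a bond order of 0.11 for C3-C8 and a bond order of 0.48 for N4-C3. The fourth changing bond shows a bond order of 1.54 for C8-C7. N4-C7 has covered 63% of the way to its product bond order, and N4-C3 has covered 62% of the way to its product bond order. C3-C8 has covered 9% of the way to its product bond order. On average the three forming and breaking bonds stand at 45% of their change in bond order. The motion at the saddle point can be split up as well. N4-C3 makes up 80% of the stretching of the three forming and breaking bonds in the imaginary mode, C3-C8 makes up 17% of the stretching of the three forming and breaking bonds in the imaginary mode and N4-C7 makes up 3% of the stretching of the three forming and breaking bonds in the imaginary mode. On the look of the transition state, the blind forecast that the transition state would be central holds: the transition state is central. Along the path N4-C7 changes before C3-C8, and along the path N4-C3 changes before C3-C8.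

Now the energy of the step. Unless something else is named, an energy here is an electronic energy at ωB97M-V/def2-TZVP on geometries from B3LYP-D3(BJ)/def2-SVP in the gas phase, and a barrier is counted from the separated molecules. Two pairings of frontier orbitals are open to the partners, and the gap from the HOMO of partner A to the LUMO of partner B at B3LYP-D3(BJ)/def2-SVP, 8.2 eV, and the gap from the HOMO of partner B to the LUMO of partner A at B3LYP-D3(BJ)/def2-SVP, 8.1 eV, are about the same. The cost can also be divided between the partners and their contact. In the calculation, the 47.4 kcal/mol of electronic energy to distort partner A, the 51.6 kcal/mol of electronic energy to distort partner B and the electronic interaction energy of -31.0 kcal/mol between them add up to the barrier of 68.0 kcal/mol in electronic energy above the separated molecules at B3LYP-D3(BJ)/def2-SVP in the gas phase. The climb itself, taken over three levels, is the remaining question. The barrier in electronic energy above the separated molecules in the gas phase, always with the saddle point and the minima on both sides as optimised at B3LYP-D3(BJ)/def2-SVP, comes to 68.0 kcal/mol at B3LYP-D3(BJ)/def2-SVP, 73.0 kcal/mol at M06-2X/def2-TZVP and 72.1 kcal/mol at ωB97M-V/def2-TZVP. The blind forecast of 60.0 kcal/mol for the barrier in electronic energy above the separated molecules at ωB97M-V/def2-TZVP//B3LYP-D3(BJ)/def2-SVP in the gas phase came out 12.1 kcal/mol too low.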